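Student: How far does the barrier of this cycloaddition depend on the level at which I quote it?

Let us begin with the bonds, because the structures tell us what the step has to do. In `F[C:8]([CH:7]=[CH2:4])=[CH2:5].CS(=O)(=O)/[CH:9]=[CH:1]/C>>CS(=O)(=O)[C@@H:9]1[CH2:4][CH:7]=[C:8](F)[CH2:5][C@H:1]1C` there are two carbon-carbon bonds to make: C4-C9 forms, and C5-C1 forms. Around them, C4-C7 drops to a single bond, C8-C5 drops to a single bond, and C9-C1 drops to a single bond, while C7-C8 rises to a double bond. No bond is broken outright.

Now look at who brings what. The diene `F[C:8]([CH:7]=[CH2:4])=[CH2:5]` carries fluorine on C8, and its two methylene ends are C4 and C5. The alkene `CS(=O)(=O)/[CH:9]=[CH:1]/C` carries the methylsulfonyl group on C9 and a methyl group on C1. In the product `C[C@@H:1]1[CH2:5][C:8](F)=[CH:7][CH2:4][C@H:9]1S(C)(=O)=O` a cyclohexene ring has closed, with the sulfonyl-bearing carbon joined to C4 and the methyl-bearing carbon joined to C5.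

At the saddle point the reacting atoms form a ring of six atoms, and the approach is endo. This saddle point, and the minima on both sides of it, were optimised at B3LYP-D3(BJ)/def2-SVP in the gas phase. Every other level you will meet below is a single point on those same geometries.

That leaves your question in a sharper form. What does going from the geometry's own level to each of the others do to the barrier? And what does the barrier itself come to at each level?

A convention is needed before any energy is named: unless something else is named, an energy here is an electronic energy at B3LYP-D3(BJ)/def2-SVP in the gas phase, and a barrier is counted from the separated molecules.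

Take the shifts one at a time, starting with the same functional name and the other basis set. In electronic energy in the gas phase, the change from B3LYP-D3(BJ)/def2-SVP to B3LYP-D3(BJ)/def2-TZVP//B3LYP-D3(BJ)/def2-SVP raises the barrier, counted from the separated molecules, by 6.1 kcal/mol. Next in the list of names, in electronic energy in the gas phase, the change from B3LYP-D3(BJ)/def2-SVP to M06-2X/def2-TZVP//B3LYP-D3(BJ)/def2-SVP raises the barrier, counted from the separated molecules, by 8.1 kcal/mol. For the third, in electronic energy in the gas phase, the change from B3LYP-D3(BJ)/def2-SVP to PBE0-D3(BJ)/def2-TZVP//B3LYP-D3(BJ)/def2-SVP raises the barrier, counted from the separated molecules, by 3.8 kcal/mol. Then come the two levels whose names begin with the Greek letter. In electronic energy in the gas phase, the change from B3LYP-D3(BJ)/def2-SVP to ωB97M-V/def2-TZVP//B3LYP-D3(BJ)/def2-SVP raises the barrier, counted from the separated molecules, by 8.8 kcal/mol. Finally, in electronic energy in the gas phase, the change from B3LYP-D3(BJ)/def2-SVP to ωB97X-D/def2-SVP//B3LYP-D3(BJ)/def2-SVP raises the barrier, counted from the separated molecules, by 5.1 kcal/mol.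

With the shifts in hand, we can set the barriers themselves side by side, in the same order of levels: on the geometries optimised at B3LYP-D3(BJ)/def2-SVP, the saddle point's and those of the minima on both sides, the barrier in electronic energy above the separated molecules in the gas phase comes to 11.0 kcal/mol at B3LYP-D3(BJ)/def2-SVP, 17.1 kcal/mol at B3LYP-D3(BJ)/def2-TZVP, 19.1 kcal/mol at M06-2X/def2-TZVP, 14.8 kcal/mol at PBE0-D3(BJ)/def2-TZVP, 19.8 kcal/mol at ωB97M-V/def2-TZVP and 16.1 kcal/mol at ωB97X-D/def2-SVP.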